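`COc1ccc(/[C:9](C)=[S+:4]/[O-:1])cc1.FC(F)(F)[C:8]#[CH:7]>>COc1ccc([C@:9]2(C)[S:4][O:1][CH:7]=[C:8]2C(F)(F)F)cc1`

`CC(C)C/[C:9](C)=[S+:4]/[O-:1].FC(F)(F)[C:8]#[CH:7]>>CC(C)C[C@@:9]1(C)[S:4][O:1][CH:7]=[C:8]1C(F)(F)F`

The pair shown is made of two reactions of a single class: from left to right as drawn, a 1,3-dipolar cycloaddition of a sulfine (a thiocarbonyl oxide) to an alkyne each time.

Same in both reactions: the left-hand side is two molecules, and one of them is the identical alkyne each time, with a hydrogen on C7 and the trifluoromethyl group on C8. The other molecule is a sulfine in both, with a methyl group on C9, a double bond from C9 to S4, and O1 on S4; as drawn, S4 has a positive formal charge and O1 a negative one. The right-hand side is one molecule in both: a five-membered ring running C9, S4, O1, C7, C8 and back to C9.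

What the right-hand side has and the left-hand side lacks: C9-C8 and O1-C7, the two bonds that form. C9-S4 drops to a single bond. C8-C7 is a triple bond on the left and a double bond on the right, now inside the ring. The formal charges on S4 and O1 are gone.

Now the one changed group, the second substituent on C9. The 4-methoxyphenyl member has a 4-methoxyphenyl group there, joined through a ring carbon, with the methoxy group para to C9. The isobutyl member has an isobutyl group there, joined through its methylene end. On the left-hand side this group is directly on C9, an atom whose bonds change. On the right-hand side it is on that same atom, now a ring atom with four different partners: S4, C8, the methyl group and the changed group.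

Either member's reaction energy is a difference between the separate, relaxed molecules of the two sides: right-hand side less left-hand side; neither the level nor the medium changes: each number is a reaction energy at B3LYP-D3(BJ)/def2-SVP in the gas phase; neither kind of energy has structures of its own: structures and harmonic frequencies are those of B3LYP-D3(BJ)/def2-SVP; a difference of 1.0 kcal/mol or less is too close to call; above that, the lower reaction energy is the more negative or less positive one; free energy is meant at 298.15 K, with each molecule as an ideal gas at 1 atm; a product that is one molecule has less free motion than the two reactants had, and only the free energy counts that loss of entropy.

The reaction energies in electronic energy are -64.2 kcal/mol (the 4-methoxyphenyl member) and -67.0 kcal/mol (the isobutyl member): the isobutyl member is lower in reaction energy by 2.8 kcal/mol.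

In free energy, -47.1 kcal/mol is computed as the reaction energy of the 4-methoxyphenyl member, -48.5 kcal/mol as that of the isobutyl member, so that the isobutyl member lies 1.4 kcal/mol lower.

The difference, the isobutyl member's reaction energy less the 4-methoxyphenyl member's, is what a formal exchange would cost or give: the isobutyl member's reaction forwards together with the 4-methoxyphenyl member's backwards.

From electronic energy to free energy, +17.1 kcal/mol is the shift of the 4-methoxyphenyl member's reaction energy and +18.5 kcal/mol that of the isobutyl member's: the difference goes from -2.8 kcal/mol to -1.4 kcal/mol, a change of 1.4 kcal/mol.

Within the class (566 counted pairs from 461 reactions), by size, reaction energies shift by 17.2 kcal/mol in the median and differences change by 0.6 kcal/mol; eight in ten differences change by no more than 1.0 kcal/mol; a lower member can be named in electronic energy in 435 pairs: in free energy the same member is lower in 403, the other in none, and the call is too close in 32; this pair is part of that count.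

If the pair is a new one of this class, estimate the difference in free energy by the one in electronic energy; eight times out of ten the two lie within 1.0 kcal/mol; in 403 of the 435 ranked pairs the lower member stays the same; for a single reaction energy the median shift is 17.2 kcal/mol, two times the difference's 0.6 kcal/mol or more; the accuracy of the harmonic treatment is not what these counts test.

Carried over unchanged, this pair's difference would be off by 1.4 kcal/mol, outside the 1.0 kcal/mol allowed; the ranking is the same both times: the isobutyl member lies lower in electronic energy and in free energy.

How often such an estimate holds was counted on some computed cases of the class; for further cases it may hold less often.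

The def2-SVP basis is too small for the bonds of oxidised sulfur. On the same geometries the more reliable ωB97M-V/def2-TZVP gives electronic reaction energies of -54.1 kcal/mol for the 4-methoxyphenyl member and -54.2 kcal/mol for the isobutyl member. By those values the two reaction energies are too close to rank. In free energy, by the same corrections as above, they become -37.0 kcal/mol for the 4-methoxyphenyl member and -35.7 kcal/mol for the isobutyl member, so there the 4-methoxyphenyl member has the lower reaction energy, the reverse of the order found above.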